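The question is what separates the two paths by which `CC(=O)OC[C:5]1=[CH:7][C@H:9](C)[S:6](=O)(=O)[CH2:3]1` loses sulfur dioxide to give an E-alkene or a Z-alkene, and how high each barrier is.

The reactant is a five-membered ring of four carbons and one sulfur. S6 carries two oxygens and is bonded to the ring carbons C3 and C9. C9 bears a methyl group and one hydrogen, and C3 is a methylene with two hydrogens. C7, the neighbour of C9, bears one hydrogen and is double-bonded to C5. C5, the neighbour of C3, bears the acetoxymethyl group.

Both paths start from this one structure and make the same bond changes. Two bonds break, C9-S6 and C3-S6, and sulfur dioxide leaves. C9-C7 rises to a double bond, C5-C3 rises to a double bond, and C7-C5 drops to a single bond. The paths part only in the geometry of the product. The E-alkene path is `CC(=O)OC[C:5]1=[CH:7][C@H:9](C)[S:6](=O)(=O)[CH2:3]1>>CC(=O)OC[C:5](/[CH:7]=[CH:9]/C)=[CH2:3].O=[S:6]=O`, and the Z-alkene path is `CC(=O)OC[C:5]1=[CH:7][C@H:9](C)[S:6](=O)(=O)[CH2:3]1>>CC(=O)OC[C:5](/[CH:7]=[CH:9]\C)=[CH2:3].O=[S:6]=O`. On the E-alkene path the methyl group on C9 ends trans to C5, and on the Z-alkene path it ends cis to C5.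

The forecaster reasoned that both carbon-sulfur bonds would break in one concerted step. The forecaster pictured C3 and C9 rotating in a correlated way as the ring opened. The forecaster thought that C3 would not discriminate between the paths because it carried only hydrogens. The forecaster reasoned that the methyl group on C9 would make the choice by turning outward for the E-alkene or inward for the Z-alkene. The forecaster argued that an inward methyl would be driven toward the hydrogens on C3 and, mistakenly, toward the acetoxymethyl group on C5, which in fact points outward from the ring, away from that methyl. It thought that the partly broken C9-S6 bond would still hold that methyl close to the ring at the transition state. It assumed that an outward methyl would move away from everything at essentially no extra cost. The forecaster expected that the E-alkene path would have the lower barrier, and it guessed a definite gap in favour of that path.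

Unless something else is named, an energy here is an electronic energy at ωB97M-V/def2-TZVP on geometries from B3LYP-D3(BJ)/def2-SVP in the gas phase, and a barrier is counted from the reactant at its lowest located minimum. For the order of the two paths, the blind forecast that the E-alkene path would have the lower barrier holds: the barrier in electronic energy above the reactant at its lowest located minimum at ωB97M-V/def2-TZVP//B3LYP-D3(BJ)/def2-SVP in the gas phase on the Z-alkene path, 36.2 kcal/mol, is higher than that on the E-alkene path, 30.7 kcal/mol. The blind forecast of 3.5 kcal/mol for the gap by which the E-alkene path would lie below the other, both barriers taken in electronic energy above the reactant at its lowest located minimum at ωB97M-V/def2-TZVP//B3LYP-D3(BJ)/def2-SVP in the gas phase, came out 2.0 kcal/mol too small, which counts as a hit.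

The barrier in electronic energy above the reactant at its lowest located minimum at ωB97M-V/def2-TZVP//B3LYP-D3(BJ)/def2-SVP in the gas phase of the E-alkene path lies 5.5 kcal/mol below that of the Z-alkene path, and the E-alkene path is favoured over the Z-alkene path, of the paths computed. The two product sides can be set beside each other too: the reaction energy in electronic energy between the separate, relaxed molecules of the two sides at ωB97M-V/def2-TZVP//B3LYP-D3(BJ)/def2-SVP in the gas phase on the Z-alkene path, 21.4 kcal/mol, is higher than that on the E-alkene path, 17.7 kcal/mol. For comparison, the barrier in electronic energy above the reactant at its lowest located minimum at B3LYP-D3(BJ)/def2-SVP in the gas phase on the Z-alkene path, 20.2 kcal/mol, is higher than that on the E-alkene path, 16.2 kcal/mol.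

The remaining question is what the two transition states share and where they part. By bond order is meant the Wiberg bond order in the IAO basis, by charge the IAO charge, at B3LYP-D3(BJ)/def2-SVP. The transition state is central in both paths. The two paths are about the same in the C9-S6 distance, the charge on C9, the charge on C3 and the charge on S6, all at the transition state. The distances within each structure come next. On the E-alkene path, C9-S6 at the E-alkene transition state, 2.40 Å, is longer than C3-S6, 2.22 Å. On the Z-alkene path, C3-S6 at the Z-alkene transition state, 2.29 Å, is shorter than C9-S6, 2.39 Å. Set side by side, C3-S6 at the E-alkene transition state, 2.22 Å, is shorter than that bond at the Z-alkene transition state, 2.29 Å.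

Does the C3-S6 distance at the transition state go along with the barrier here?

In this pair the lower barrier in electronic energy above the reactant at its lowest located minimum at ωB97M-V/def2-TZVP//B3LYP-D3(BJ)/def2-SVP in the gas phase goes with the shorter C3-S6 distance at the transition state.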